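`C[C:9]1(C)[C:3](=O)[O:6][C@@H:7]1c1ccoc1>>C[C:9](C)=[CH:7]c1ccoc1.O=[C:3]=[O:6]`

`C[C:9]1(C)[C:3](=O)[O:6][C@@H:7]1c1ccccc1Cl>>C[C:9](C)=[CH:7]c1ccccc1Cl.O=[C:3]=[O:6]`

The two reactions shown share their class: either one, taken from left to right as drawn, is a loss of carbon dioxide from a beta-lactone ([2+2] cycloreversion to an alkene).

The 3-furyl member and the 2-chlorophenyl member share a four-membered ring of C9, C3, O6 and C7 on the left-hand side. In this ring, C3 carries a carbonyl oxygen, C9 carries two methyl groups, and C7 carries one hydrogen and the group that varies. The left-hand side of each reaction is this single molecule. The right-hand side of each holds two molecules, an alkene and carbon dioxide. In both reactions, C9-C3 breaks and C7-O6 breaks. C9-C7 rises to a double bond, the one of the alkene. O6-C3 rises to a double bond, one of the two in carbon dioxide. The one group that is changed stands on C7. In the 3-furyl member it is a five-membered ring with one ring oxygen; in the 2-chlorophenyl member it is a benzene ring bearing a chlorine. On the left-hand side this group sits on the ring atom C7, and on the right-hand side it sits on the alkene carbon C7: on an atom whose bonds change, on both sides. The ring oxygen of the 3-furyl group and the chlorine of the 2-chlorophenyl group are each bonded to a ring carbon next to the carbon attached to C7.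

The same structures, those optimised at B3LYP-D3(BJ)/def2-SVP, are used at both levels; a reaction energy is, for both members, the difference between the separate, relaxed molecules of the two sides, left-hand side subtracted from right-hand side; neither the kind of energy nor the medium changes: each number is an electronic reaction energy in the gas phase; lower means more negative or less positive, and a lower member is named only where the two differ by more than 1.0 kcal/mol.

The 3-furyl member's reaction energy at B3LYP/def2-SVP amounts to -16.4 kcal/mol, the 2-chlorophenyl member's to -14.1 kcal/mol; the two differ by 2.3 kcal/mol, with the 3-furyl member the lower.

At B3LYP-D3(BJ)/def2-SVP, -11.6 kcal/mol is computed as the reaction energy of the 3-furyl member, -8.0 kcal/mol as that of the 2-chlorophenyl member; the 3-furyl member's reaction energy is the lower of the two, by 3.6 kcal/mol.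

The 2-chlorophenyl member's reaction energy less the 3-furyl member's equals the energy of an exchange on paper, in which the 2-chlorophenyl member's reaction runs forwards and the 3-furyl member's backwards.

The 3-furyl member's reaction energy shifts by +4.8 kcal/mol between B3LYP/def2-SVP and B3LYP-D3(BJ)/def2-SVP; the 2-chlorophenyl member's shifts by +6.1 kcal/mol; the difference was +2.3 kcal/mol and becomes +3.6 kcal/mol: a change of 1.3 kcal/mol.

Within the class (196 counted pairs from 106 reactions), the median shift of a reaction energy is 4.1 kcal/mol in size, the median change of a difference 0.2 kcal/mol; eight in ten differences change by 0.6 kcal/mol or less; ranking is possible at B3LYP/def2-SVP for 140 pairs: at B3LYP-D3(BJ)/def2-SVP the ranking comes out the same in 138, opposite in none, too close to call in 2; this pair is one of the pairs counted for the class.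

For one more pair from the class, no correction is applied: the difference at B3LYP/def2-SVP is taken over at B3LYP-D3(BJ)/def2-SVP, and eight times out of ten that misses by 0.6 kcal/mol or less; the lower member stays the lower in 138 of 140 pairs that can be ranked; for a single reaction energy the median shift is 4.1 kcal/mol: at least twice a difference's 0.2 kcal/mol; whether either level is right in itself, these counts do not say.

Carried over unchanged, this pair's difference would be off by 1.3 kcal/mol, outside the 0.6 kcal/mol allowed; the ranking is the same both times: the 3-furyl member lies lower at B3LYP/def2-SVP and at B3LYP-D3(BJ)/def2-SVP.

How often such an estimate holds was counted on some computed cases of the class; for further cases it may hold less often.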